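`CC=[C:3]=[O:5].CC(C)(C)[CH:8]=[C:4]=O`

C8-C3 forms, joining the substituted end of tert-butylketene to the central carbon of methylketene. C4-O5 forms, joining the central carbon of tert-butylketene to the oxygen of methylketene. C8-C4 drops to a single bond, and C3-O5 drops to a single bond. No atom leaves either molecule.

Methylketene, `CC=[C:3]=[O:5]`, supplies C3 and O5. C3 is its central carbon, doubly bonded to O5 on one side and, on the other, to a carbon that bears a methyl group and one hydrogen. tert-Butylketene, `CC(C)(C)[CH:8]=[C:4]=O`, supplies C8 and C4. C4 is its central carbon, doubly bonded to C8 and to an oxygen that carries no label and takes part in none of these changes. C8 bears one hydrogen and the tert-butyl group, so that group is attached directly to a reacting atom, whereas the methyl group of the other ketene stands one carbon away from C3.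

The product is `C/C=[C:3]1/[O:5][C:4](=O)[C@@H:8]1C(C)(C)C`. It contains a four-membered ring of three carbons and one oxygen. Around that ring the atoms run C3, O5, C4, C8 and back to C3. C3 keeps its double bond to the neighbouring carbon, which lies outside the ring and forms an ethylidene group with its methyl group and hydrogen. C4 keeps its unlabelled oxygen as a ring carbonyl group. O5, once a terminal oxygen, is now the ring oxygen between C3 and C4. C8 is now a saturated ring carbon, bound to C3 and C4 and still bearing its hydrogen and the tert-butyl group. The product is drawn as a single stereoisomer, with the configuration at C8 and the geometry of the exocyclic double bond both specified.

As drawn, this reaction is a [2+2] cycloaddition of two ketenes to a 4-alkylidene beta-lactone (the diketene type); a card of that class is counted over 35 such reactions that we have computed ourselves, each with a path that joins its two ends; all of them pair two monosubstituted ketenes, have an acceptor group, an alkyl group or a group bound through O, N, S or Se as their varied group, and have 11 to 14 non-hydrogen atoms in all. At ωB97M-V/def2-TZVP//B3LYP-D3(BJ)/def2-SVP in the gas phase, all energies are electronic; a barrier counts from the separated molecules. From 11.2 kcal/mol to 25.5 kcal/mol run the middle eight tenths of the card's barriers; the median of all is 18.5 kcal/mol. With each member left out in turn, the median of the others misses its barrier by 4.8 kcal/mol on the mean and comes within two kcal/mol for 26% of them. For this reaction the estimate, the median of the other members, is 18.4 kcal/mol. Its calculated barrier is 20.9 kcal/mol. Among the card's barriers this one lies inside the span that holds eight of ten. The estimate came out 2.5 kcal/mol too low, a miss smaller than the card's mean error of 4.8 kcal/mol. At the saddle point, C8-C3: between 1.63 Å and 1.89 Å in eight of ten of the card's reactions, 1.72 Å by the card's estimate, 1.62 Å in the calculation; C4-O5: between 2.35 Å and 2.48 Å in eight of ten of the card's reactions, 2.41 Å by the card's estimate, 2.43 Å in the calculation. By how far its bonds have changed, this is a central transition state.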